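`CO[C:5]1=[CH:1][C@H:7](C(C)C)[C:8]1=O`

Start with what hangs on the ring of this reactant. A methoxy group sits on C5, a hydrogen on C1, an isopropyl group and a hydrogen on C7, and C8 is a ketone carbon with its oxygen double-bonded to it. The step as drawn is `CO[C:5]1=[CH:1][C@H:7](C(C)C)[C:8]1=O>>CO[C:5](/[CH:1]=[CH:7]/C(C)C)=[C:8]=O`. The step drawn here, read from left to right, is an electrocyclic ring opening of a cyclobutenone to a vinylketene.

The ring of the reactant has four carbons, joined in the order C5, C1, C7, C8 and back to C5. C5 and C1 share the ring's one carbon-carbon double bond, so the methoxy group stands on an alkene carbon that is also bonded directly to the carbonyl carbon C8. C7 is the one saturated ring carbon. It lies between C1 and C8 and is a stereocentre as drawn, with four different groups on it: hydrogen, isopropyl, C1 and C8.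

One molecule goes in and one comes out, with no partner and no atom gained or lost. The bond that breaks is C8-C7, the single bond from the carbonyl carbon to the carbon bearing the isopropyl group, and with it the ring is open. C5-C1 drops to a single bond, while C1-C7 and C8-C5 each rise to a double bond. In the open chain of the product, C8 bears its oxygen and C5 through two double bonds, C5 keeps the methoxy group, and the new C1-C7 double bond is drawn trans, so the stereocentre at C7 is gone.

Electronic energies in the gas phase, barriers from the reactant at its lowest located minimum; both levels on geometries from B3LYP-D3(BJ)/def2-SVP. Between M06-2X/def2-TZVP and ωB97M-V/def2-TZVP this step's barrier moves by +0.5 kcal/mol: from 33.4 kcal/mol to 33.9 kcal/mol. Among the 578 steps of its class computed alike the median move is +0.8 kcal/mol; between +0.4 kcal/mol and +1.2 kcal/mol lie eight of ten: this step lies inside that span. In eight of ten or more of these steps the class's median, added to the barrier at M06-2X/def2-TZVP, gave the barrier at ωB97M-V/def2-TZVP to within 0.4 kcal/mol: on a next step of the class computed alike allow for that much. On this step itself 33.4 kcal/mol with the median added gives 34.2 kcal/mol, 0.3 kcal/mol from the 33.9 kcal/mol at ωB97M-V/def2-TZVP: within that allowance.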